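`CC[CH:4]=[N+:7]=[N-:3].c1coc(C[C:2]#[CH:1])n1`

This case concerns one pair of partners and one path, and the discussion begins with what the drawn structures show. In the diazo compound, C4 carries an ethyl group and one hydrogen; it is bonded to N7, and N7 is bonded to the terminal nitrogen N3. The drawing places a positive formal charge on N7 and a negative one on N3. In the alkyne, C1 is the terminal carbon and carries one hydrogen. Its neighbour C2 carries a methylene group, and that methylene joins the alkyne to an oxazole ring at the ring carbon between oxygen and nitrogen. The step as drawn is `CC[CH:4]=[N+:7]=[N-:3].c1coc(C[C:2]#[CH:1])n1>>CC[C@H:4]1[N:7]=[N:3][C:2](Cc2ncco2)=[CH:1]1`. As drawn, from left to right, this step is a 1,3-dipolar cycloaddition of a diazo compound to an alkyne.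

Two bonds form, C4-C1 and N3-C2. The product holds a new five-membered ring. The atoms of that ring, taken in turn, are C4, N7, N3, C2 and C1. The ethyl group stays on C4, and the methylene group stays on C2. C4-N7 is drawn double in the diazo compound and single in the product; C1-C2 is drawn triple in the alkyne and double in the product. The formal charges on N7 and N3 are absent from the product as drawn. The drawings leave open the energy of this change and the place of its transition state on the path.

Unless the sentence names something else, read every energy as electronic energy at B3LYP-D3(BJ)/def2-SVP in the gas phase and every barrier as measured from the complex of the two partners. Throughout, by bond order is meant the Wiberg bond order in the IAO basis. The path has a single stage.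

In the calculation, the atoms to look at are C4 and C1, and N3 and C2. 3% into the stretch of the path in which the bonds change, the electronic energy at B3LYP-D3(BJ)/def2-SVP in the gas phase stands at 8.2 kcal/mol above the complex of the two partners; C4-C1 is 2.59 Å long (bond order 0.07), N3-C2 is 2.64 Å long (0.06).

Where does the transition state lie? Along the computed path, the transition state lies at 29% of the stretch of the path in which the bonds change. How high does it stand? The calculation gives a 14.0 kcal/mol barrier above the complex of the two partners, in electronic energy at B3LYP-D3(BJ)/def2-SVP in the gas phase. Beside it stands a 16.1 kcal/mol barrier above the complex of the two partners, in electronic energy at ωB97M-V/def2-TZVP//B3LYP-D3(BJ)/def2-SVP in the gas phase. How far have the two forming bonds come there? At the transition state the two forming bonds stand, on average, at 24% of their change in bond order; under 40% counts as early and over 60% as late, so it is early; the per cent of the stretch measures something else, the place on the way.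

The atoms to look at there are once again C4 and C1, and N3 and C2. 29% into the stretch of the path in which the bonds change, the electronic energy at B3LYP-D3(BJ)/def2-SVP in the gas phase stands at 14.0 kcal/mol above the complex of the two partners; C4-C1 is 2.25 Å long (bond order 0.29), N3-C2 is 2.39 Å long (0.22).

As computed, from the point at 29% of that stretch the energy has 68.2 kcal/mol yet to fall to the minimum at the product end of the path. For the whole step, the calculation finds a reaction energy of -54.2 kcal/mol between the minima at the two ends of the path, in electronic energy at B3LYP-D3(BJ)/def2-SVP in the gas phase.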